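How far does the barrier of this one step differ from level to level?

Let us begin with the structures, before any energy. One partner is `Br[C:6]([CH:3]=[CH2:5])=[CH2:1]`. A bromine atom sits on C6, C6 is bonded to the methylene end C1 and to C3, and C3 is bonded to the second methylene end, C5. The other partner is `CCOC(=O)C[CH:9]=[O:7]`. Here C9 carries a double bond to O7, and its carbon neighbour is a methylene group that bears the ester group.

The step as drawn is `Br[C:6]([CH:3]=[CH2:5])=[CH2:1].CCOC(=O)C[CH:9]=[O:7]>>CCOC(=O)C[C@@H:9]1[CH2:5][CH:3]=[C:6](Br)[CH2:1][O:7]1`. As drawn, from left to right, this step is a hetero-Diels-Alder reaction of a diene with a heterodienophile.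

Now read the change off the drawing. Two bonds form, C5-C9 and C1-O7. C3-C6 rises to a double bond, while C5-C3, C6-C1 and C9-O7 each drop to a single bond. The bromine atom stays on C6, and the ester group stays on its methylene group. At the saddle point the reacting atoms form a ring of six atoms, and its shape is exo.

The saddle point and the minima on both sides were optimised at B3LYP-D3(BJ)/def2-SVP. Every other level is a single point on those geometries. That leaves two open questions. Which way does the barrier shift at each other level, and how high is it there?

We need a convention for the energies. Unless something else is named, an energy here is an electronic energy at B3LYP-D3(BJ)/def2-SVP in the gas phase and a barrier is counted from the separated molecules.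

Begin with the shifts, and with the one level that keeps the basis set of the geometry's own level. Set against B3LYP-D3(BJ)/def2-SVP, B3LYP/def2-SVP//B3LYP-D3(BJ)/def2-SVP raises the barrier, counted from the separated molecules, by 8.1 kcal/mol; both barriers are in electronic energy in the gas phase.

Then come the two levels with the other basis set, one functional after the other. Set against B3LYP-D3(BJ)/def2-SVP, PBE0-D3(BJ)/def2-TZVP//B3LYP-D3(BJ)/def2-SVP raises the barrier, counted from the separated molecules, by 1.7 kcal/mol; both barriers are in electronic energy in the gas phase. Set against B3LYP-D3(BJ)/def2-SVP, ωB97M-V/def2-TZVP//B3LYP-D3(BJ)/def2-SVP raises the barrier, counted from the separated molecules, by 6.7 kcal/mol; both barriers are in electronic energy in the gas phase.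

Now for the barriers themselves, in the same order. The starting point is a barrier of 17.7 kcal/mol at B3LYP-D3(BJ)/def2-SVP in the gas phase, in electronic energy, above the separated molecules. The level that keeps the basis set gives a barrier of 25.8 kcal/mol at B3LYP/def2-SVP//B3LYP-D3(BJ)/def2-SVP in the gas phase, in electronic energy, above the separated molecules. The next level in the sequence gives a barrier of 19.4 kcal/mol at PBE0-D3(BJ)/def2-TZVP//B3LYP-D3(BJ)/def2-SVP in the gas phase, in electronic energy, above the separated molecules. The remaining level gives a barrier of 24.4 kcal/mol at ωB97M-V/def2-TZVP//B3LYP-D3(BJ)/def2-SVP in the gas phase, in electronic energy, above the separated molecules.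

One question is left, and it concerns the two ends of the step. How far apart do the reactants and the product lie at each level? The geometry's own level has a reaction energy of -30.2 kcal/mol at B3LYP-D3(BJ)/def2-SVP in the gas phase, in electronic energy, between the separate, relaxed molecules of the two sides. Keeping the basis set, the calculation arrives at a reaction energy of -24.0 kcal/mol at B3LYP/def2-SVP//B3LYP-D3(BJ)/def2-SVP in the gas phase, in electronic energy, between the separate, relaxed molecules of the two sides. With the other basis set, the step shows a reaction energy of -33.1 kcal/mol at PBE0-D3(BJ)/def2-TZVP//B3LYP-D3(BJ)/def2-SVP in the gas phase, in electronic energy, between the separate, relaxed molecules of the two sides. The last level in the sequence gives a reaction energy of -30.0 kcal/mol at ωB97M-V/def2-TZVP//B3LYP-D3(BJ)/def2-SVP in the gas phase, in electronic energy, between the separate, relaxed molecules of the two sides.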